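`[CH:1]#[N+:4][S-:2].CS[CH:5]=[CH2:8]>>CS[C@H:5]1[CH:1]=[N:4][S:2][CH2:8]1`

`C[C:1]#[N+:4][S-:2].CS[CH:5]=[CH2:8]>>CS[C@H:5]1[C:1](C)=[N:4][S:2][CH2:8]1`

The two reactions drawn here belong to one class: read from left to right, each is a 1,3-dipolar cycloaddition of a nitrile sulfide to an alkene.

Same in the hydrogen member and the methyl member: the alkene, whose double bond joins C5 and C8, with a methylthio group on C5 and C8 as a bare methylene end. Same too: the three-atom chain of the nitrile sulfide, with C1 triply bonded to N4 and N4 bonded to S2, a formal positive charge on N4 and a formal negative charge on S2. C1-C5 forms and S2-C8 forms. No bond breaks. C5-C8 drops to a single bond, and C1-N4 goes from triple to double as drawn. The one change sits directly on C1, an atom that gains a bond: the hydrogen member has a hydrogen there, the methyl member a methyl group. Each product is an uncharged five-membered ring of one sulfur, one nitrogen and three carbons. C5 carries the methylthio group in it.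

Both members' barriers are counted from the separated molecules; at 1.0 kcal/mol or less a gap counts as too close to call; the numbers compared are electronic energies in the gas phase; each structure is the one optimised at B3LYP-D3(BJ)/def2-SVP, whatever the level of its energy.

The barriers at B3LYP/def2-SVP are 13.4 kcal/mol for the hydrogen member and 14.9 kcal/mol for the methyl member, a gap of 1.5 kcal/mol with the hydrogen member as the lower.

At B3LYP-D3(BJ)/def2-SVP, the hydrogen member has a barrier of 5.9 kcal/mol and the methyl member one of 5.8 kcal/mol: 0.1 kcal/mol apart, and so too close to call.

Going from B3LYP/def2-SVP to B3LYP-D3(BJ)/def2-SVP, the barrier of the hydrogen member moves by -7.5 kcal/mol, that of the methyl member by -9.1 kcal/mol; the gap, the methyl member's barrier less the hydrogen member's, goes from +1.5 kcal/mol to -0.1 kcal/mol: a move of 1.6 kcal/mol.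

Over 522 counted pairs, made of 364 reactions of this class, the same change of level moves a barrier by 9.3 kcal/mol in the median and a pair's gap by 0.6 kcal/mol, sizes without sign; eight of ten gaps move by 1.8 kcal/mol or less; of the 317 pairs whose gap is called at B3LYP/def2-SVP, the order at B3LYP-D3(BJ)/def2-SVP is the same in 227, the reverse in 8 and too close to call in 82; this pair is one of those counted.

As for a further pair of this class, the gap at B3LYP-D3(BJ)/def2-SVP is estimated as the gap at B3LYP/def2-SVP, plus or minus 1.8 kcal/mol in eight cases of ten; a single barrier is another matter: its median move, 9.3 kcal/mol, is at least twice the gap's, 0.6 kcal/mol; none of these numbers says how accurate either level is.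

This pair's gap moves by 1.6 kcal/mol, within the allowance of 1.8 kcal/mol; and the order that is called at B3LYP/def2-SVP cannot be called at B3LYP-D3(BJ)/def2-SVP.

How often such an estimate holds was counted on some computed cases of the class; for further cases it may hold less often.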